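On the left of `CNC(=O)[CH2:7][CH2:1][S@@:8](C)=[O:3]>>CNC(=O)[CH:7]=[CH2:1].C[S:8][OH:3]` stands one molecule, `CNC(=O)[CH2:7][CH2:1][S@@:8](C)=[O:3]`, in which two methylene carbons, C7 and C1, link two functional groups. C7 is attached to the carbonyl carbon of a methylamide group, whose nitrogen bears one hydrogen and one methyl group. C1 is attached to S8, the sulfur of a sulfoxide, which also carries a methyl group and O3, drawn doubly bonded to it. S8 is a stereocentre as drawn. On the right stand two molecules, `C=CC(=O)NC` and `CSO`. As drawn, from left to right, this step is a sulfoxide syn elimination.

The named atoms lie along one connected sequence: H7 on C7, C7 on C1, C1 on S8, and S8 on O3. Two bonds break and one forms. H7-C7 breaks, and C7 keeps its other hydrogen. C1-S8 breaks, and this separates the sulfur-containing fragment from the carbon chain. H7-O3 forms between the hydrogen from C7 and the oxygen on sulfur. C7-C1, drawn single in the reactant, rises to a double bond. The new carbon-carbon double bond stands directly next to the amide carbonyl, with C7 bearing one hydrogen and C1 a terminal methylene bearing two. In the other product, S8 has two neighbours, its methyl carbon and O3, and O3 bears the former H7. The sulfur-oxygen link, drawn double on the left, is drawn single on the right, and S8 is no longer a stereocentre. The methylamide group and the methyl group on sulfur are drawn the same on both sides.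

Counted from the reactant at its lowest located minimum; in this class one molecule passes through the saddle point; all at B3LYP-D3(BJ)/def2-SVP, geometries and harmonic frequencies too, as an ideal gas at 298.15 K and 1 atm. A Gibbs free energy of activation adds to the electronic barrier the changes in zero-point energy, thermal enthalpy and, times minus the temperature, entropy. A correction of -4.8 kcal/mol leads from 26.7 kcal/mol in electronic energy to 21.9 kcal/mol in free energy. By itself the entropy term is -0.6 kcal/mol: on one molecule's way to the saddle point, translation and nearly all rotation stay as they were. In the 66 reactions counted for this class the median correction is -4.0 kcal/mol, four in five from -4.8 kcal/mol to -3.1 kcal/mol; here it lies at the lower end of that range. What to try on a further reaction of the class: take off 4.0 kcal/mol, allow a margin of 0.9 kcal/mol; at least four cases in five stayed inside that. Here: 22.7 kcal/mol with the median correction, 21.9 kcal/mol by the calculation: 0.8 kcal/mol apart, inside the margin.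

How often such an estimate holds was counted on some computed cases of the class; for further cases it may hold less often.

B3LYP-D3(BJ)/def2-SVP puts this step's electronic barrier too low: on the same geometries ωB97M-V/def2-TZVP gives 36.9 kcal/mol.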